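`O=[c:2]1[o:7][c:5](-c2ccc(C3OCCO3)s2)[n:9][s:1]1`

C2 carries a carbonyl oxygen, and C5 carries a thiophene ring that bears a dioxolane ring. The reaction as drawn is `O=[c:2]1[o:7][c:5](-c2ccc(C3OCCO3)s2)[n:9][s:1]1>>O=[C:2]=[O:7].c1cc([C:5]#[N+:9][S-:1])sc1C1OCCO1`. The central ring of the reactant has five members. S1 is bonded to C2 and N9, O7 is bonded to C2 and C5, and N9 joins C5 to S1. What must go? C5-O7 breaks and S1-C2 breaks, both inside that ring. C2 leaves with O7 and the carbonyl oxygen as carbon dioxide. C5, N9 and S1 stay joined in the nitrile sulfide, drawn with a triple bond between C5 and N9 and a negative charge on S1.

The step drawn here, read from left to right, is a loss of carbon dioxide from a 1,3,4-oxathiazol-2-one to a nitrile sulfide.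

Which of the two bonds should give way first? The forecaster reasoned that S1-C2 would be the weakest bond in the ring. It expected the lone pair on N9 to push toward sulfur and help that bond stretch. The forecaster thought that C5-O7 would stay intact for longer. S1-C2 should therefore change before C5-O7, with the oxygen departing afterward. The path was thought to run in two stages through a single transition state. The forecaster judged that a step neither strongly exothermic nor strongly endothermic should have its transition state near the middle of the path. The forecaster guessed a figure for the barrier from the heat that such a step should need.

Take none of that on trust. What follows is electronic energy at B3LYP-D3(BJ)/def2-SVP in the gas phase wherever nothing else is named, with each barrier counted from the minimum at the reactant end of the path. Bond orders are Wiberg bond orders in the IAO basis.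

Where do C5-O7 and S1-C2 stand near the start of the stretch? 1% into the stretch of the path in which the bonds change, the electronic energy at B3LYP-D3(BJ)/def2-SVP in the gas phase stands at 6.0 kcal/mol above the minimum at the reactant end of the path; C5-O7 is 1.44 Å long (bond order 0.96), S1-C2 is 1.84 Å long (0.98).

Where does the transition state lie? The transition state comes at 49% of the stretch of the path in which the bonds change. Does that per cent settle how far the bonds have come? The blind forecast that the transition state would be central does not hold: judged by how far the bond changes have come at the transition state, 62% on average (under 40% early, over 60% late), the transition state is late; the per cent of the stretch says where it lies on the way, which is another measure.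

Which bond moves first, S1-C2 or C5-O7? C5-O7 reaches half of its change at 33% of the stretch of the path in which the bonds change, and S1-C2 reaches half of its change at 49% of that stretch. The blind forecast that S1-C2 would change before C5-O7 along the path does not hold: along the path S1-C2 lags behind C5-O7. At the saddle point, which of the two has gone further? C5-O7 is further along than S1-C2 at the transition state. Is this one movement or two? The blind forecast that the path would run in two stages does not hold: along the path the bonds change in one stage.

How high is the barrier? The calculation puts it at a barrier of 41.8 kcal/mol in electronic energy above the minimum at the reactant end of the path at ωB97M-V/def2-TZVP//B3LYP-D3(BJ)/def2-SVP in the gas phase. Beside it stands a barrier of 33.6 kcal/mol in electronic energy above the minimum at the reactant end of the path at B3LYP-D3(BJ)/def2-SVP in the gas phase. The blind forecast of 33.0 kcal/mol for the barrier in electronic energy above the minimum at the reactant end of the path at B3LYP-D3(BJ)/def2-SVP in the gas phase came out 0.6 kcal/mol too low, which counts as a hit.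

And past the transition state, how much is left of C5-O7 and S1-C2? 96% into the stretch of the path in which the bonds change, the electronic energy at B3LYP-D3(BJ)/def2-SVP in the gas phase stands at 19.6 kcal/mol above the minimum at the reactant end of the path; C5-O7 is 2.46 Å long (bond order 0.02), S1-C2 is 2.68 Å long (0.11).

At 96% of that stretch the path is not yet at its end: the energy there lies 11.9 kcal/mol above the minimum at the product end of the path. The calculation gives a reaction energy in electronic energy between the minima at the two ends of the path at B3LYP-D3(BJ)/def2-SVP in the gas phase that comes to 7.7 kcal/mol. With the geometries unchanged, a better level, ωB97M-V/def2-TZVP, gives this step a reaction energy of +17.7 kcal/mol.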